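Note to self, forecast first, numbers after. On seeing `C[C:5]#[N+:1][S-:8].C[C:7](C)=[CH:6]c1ccoc1>>C[C:5]1=[N:1][S:8][C:7](C)(C)[C@H:6]1c1ccoc1` the forecaster pictured a linear dipole with C5 and S8 as its two ends adding across the double bond between C6 and C7.

The step drawn here, read from left to right, is a 1,3-dipolar cycloaddition of a nitrile sulfide to an alkene. Partner A is `C[C:5]#[N+:1][S-:8]`, which bears N1, C5 and S8, and partner B is `C[C:7](C)=[CH:6]c1ccoc1`, which bears C6 and C7. As drawn, partner A carries a positive charge on N1 and a negative charge on S8. Two bonds form, C5-C6 and S8-C7, while C5-N1 drops from a triple to a double bond and C6-C7 drops to a single bond. The product ring runs from C5 through N1, S8, C7 and C6 and back to C5. C6 carries the furan ring and C7 carries two methyl groups.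

The forecaster judged partner A a high-energy, weakly bound dipole. It reasoned that the addition should therefore be strongly downhill. The forecaster expected the furan ring to conjugate with any partial radical or ionic character building at C6. It also thought C6 would be the easier carbon to reach, and that the C5-C6 contact should therefore be the shorter one at the transition state. The forecaster thought the large, soft sulfur end would be the one to approach C7. It expected the S8-C7 contact to be the longer one, since a carbon-sulfur bond should be intrinsically longer and the two methyl groups should keep sulfur at a distance. The forecaster expected an early transition state because the dipole should be so reactive and the overall change so strongly downhill. On the barrier, the forecaster reasoned that an alkene without strong activation would cost something, while the furan conjugation and the reactivity of the dipole should keep that cost down.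

Now the calculation. The path runs in one stage. How long are the two forming contacts at the saddle point? The carbon side comes out with a C5-C6 distance of 2.21 Å at the transition state. The forecast of 2.20 Å for C5-C6 is 0.01 Å shorter than the calculated value and counts as a hit. The sulfur side comes out with an S8-C7 distance of 2.74 Å. The forecast of 2.65 Å for S8-C7 is 0.09 Å shorter than the calculated value and counts as a hit. For scale, the product ring has a C5-C6 distance of 1.53 Å at the product end of the path and an S8-C7 distance of 1.88 Å.

How far have the bonds come by the saddle point? By bond order is meant the Wiberg bond order in the IAO basis, at B3LYP-D3(BJ)/def2-SVP. The optimised structure has a bond order of 0.30 for C5-C6 at the transition state and a bond order of 0.25 for S8-C7. The two remaining bonds in play stand at a bond order of 2.19 for C5-N1 and a bond order of 1.52 for C6-C7. In terms of progress, C5-C6 stands at 31% of its change in bond order, and S8-C7 stands at 27% of its change in bond order. The structure also has a synchronicity of 0.94 at the transition state. The two forming bonds have made 29% of their change in bond order on average at the transition state. The blind forecast that the transition state would be early holds: the saddle point is early.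

Frontier orbitals next: the gap from the HOMO of partner B to the LUMO of partner A at B3LYP-D3(BJ)/def2-SVP, 5.6 eV, is larger than the gap from the HOMO of partner A to the LUMO of partner B at B3LYP-D3(BJ)/def2-SVP, 5.3 eV.

Then the energies. The level is ωB97M-V/def2-TZVP//B3LYP-D3(BJ)/def2-SVP in the gas phase and the energies are given in electronic energy with zero-point energy, unless something else is named; a barrier is counted from the separated molecules. For the whole step the calculation arrives at a -45.6 kcal/mol reaction energy in electronic energy with zero-point energy between the separate, relaxed molecules of the two sides at ωB97M-V/def2-TZVP//B3LYP-D3(BJ)/def2-SVP in the gas phase.

What does it cost to reach the saddle point? Split into the price of bending each partner and the attraction between them, the 17.5 kcal/mol of electronic energy to distort partner A, the 9.9 kcal/mol of electronic energy to distort partner B and the electronic interaction energy of -20.8 kcal/mol between them add up to the barrier of 6.6 kcal/mol in electronic energy above the separated molecules at B3LYP-D3(BJ)/def2-SVP in the gas phase. The barrier itself comes to an 11.5 kcal/mol barrier in electronic energy with zero-point energy above the separated molecules at ωB97M-V/def2-TZVP//B3LYP-D3(BJ)/def2-SVP in the gas phase. The blind forecast of 12.0 kcal/mol for the barrier in electronic energy with zero-point energy above the separated molecules at ωB97M-V/def2-TZVP//B3LYP-D3(BJ)/def2-SVP in the gas phase lies 0.5 kcal/mol over the calculated value and counts as a hit.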